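The bonds to be made and broken stand in the labelled reaction `C[C:6](C)=[C:7]=O.C1C[CH:5]=[CH:2]1>>C[C:6]1(C)[C:7](=O)[C@H:2]2CC[C@@H:5]12`. The step drawn here, read from left to right, is a [2+2] cycloaddition of a ketene with an alkene to a cyclobutanone. On the left side stand two molecules. Dimethylketene, `C[C:6](C)=[C:7]=O`, has two methyl groups at C6, and its central carbon C7 bears the oxygen through a double bond. Cyclobutene, `[CH:5]1=[CH:2]CC1`, has its double bond between C2 and C5, and each of these carbons bears one hydrogen. On the right side stands one molecule, `C[C:6]1(C)[C:7](=O)[C@H:2]2CC[C@H:5]21`, a bicyclic ketone of two four-membered rings that share an edge. C6-C5 forms between the carbon with the methyl groups and one alkene carbon, and C7-C2 forms between the carbonyl carbon and the other alkene carbon. C6-C7 drops to a single bond. C2-C5 drops to a single bond, and this bond is the shared edge of the product. No pair of bonded atoms comes apart in the step. In the product, C6 is a quaternary carbon, and C2 and C5 are stereocentres, each drawn with its own configuration. The class is one in which two molecules become one; a single level serves throughout, B3LYP-D3(BJ)/def2-SVP in the gas phase, for geometries and harmonic frequencies too; for both reaction energies the reactant side's energy is taken off the product side's: a difference between the separate, relaxed molecules of the two sides. This step has an electronic reaction energy of -33.2 kcal/mol; with zero-point energy it stands at -29.1 kcal/mol: a correction of +4.1 kcal/mol. The correction is a change in zero-point energy, the energy that every vibration keeps even at absolute zero: one molecule made from two has more vibrations than the two had together. Across all classes, over 22,029 computed steps in which two molecules become one (none larger than 28 non-hydrogen atoms), the correction has a median of +4.5 kcal/mol, and four in five lie between +3.4 kcal/mol and +5.6 kcal/mol; for a similar step of a class not counted here: add 4.5 kcal/mol to its electronic reaction energy; margin 1.1 kcal/mol. That margin comes from the classes counted, most of them cycloadditions, and holds less often outside them. The 85 steps counted for this class have their median correction at +4.1 kcal/mol, and four in five of the corrections lie between +3.5 kcal/mol and +5.0 kcal/mol; this step's own correction lies inside that range. The reaction energy with zero-point energy of a further step of this class is estimated by its electronic reaction energy plus 4.1 kcal/mol, the margin being 0.9 kcal/mol, as far as that range reaches from the median; both margins are on the correction between the two kinds of energy, neither on the level's own error. For this step the count of molecules alone leads to -28.7 kcal/mol, the calculation to -29.1 kcal/mol: a gap of 0.4 kcal/mol, inside the count's margin of 1.1 kcal/mol. The class's rule on this step: -33.2 kcal/mol plus 4.1 kcal/mol gives -29.1 kcal/mol, which is the computed value to the tenth; of the two the class's rule lands nearer.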